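`CCO[C:9](=[CH2:4])[CH2:5][S@@:7](C)=[O:1]`

Where do you find C4-O1, the bond that has to be made, and C5-S7, the bond that has to be broken? In this step as drawn: `CCO[C:9](=[CH2:4])[CH2:5][S@@:7](C)=[O:1]>>CCO[C:9]([CH2:4][O:1][S:7]C)=[CH2:5]`. As drawn, from left to right, this step is a [2,3]-sigmatropic rearrangement of an allylic sulfoxide or selenoxide (the Mislow-Evans type).

Start with the reactant and read it atom by atom. What is the molecule? It is a sulfoxide. Sulfur S7 carries three groups as drawn: a methyl group, the oxygen O1 on a double bond, and the methylene carbon C5. S7 is a stereocentre in the drawing, and the mark on it tells you which hand you have. From C5 you walk on to C9, and C9 is where the substituent of this case sits: an ethoxy group, joined through its oxygen. C9 also holds the double bond to C4, a methylene end. The chain of reacting atoms runs O1, S7, C5, C9, C4, and its two ends, O1 and C4, are unbonded in the reactant.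

What has to happen along that chain? C4-O1 forms, which ties the oxygen to the methylene end. C5-S7 breaks, which takes sulfur off the carbon that held it. C9-C5 rises to a double bond, C4-C9 drops to a single bond, and S7-O1 drops to a single bond. At the saddle point these reacting atoms form a ring of five atoms.

And what is new in the product? C4 now bears O1, O1 bears S7, and S7 keeps its methyl group and carries no stereo mark. C5 is the methylene end of the new double bond at C9, which still carries the ethoxy group.

Electronic energies in the gas phase, barriers from the reactant at its lowest located minimum; both levels on geometries from B3LYP-D3(BJ)/def2-SVP. At B3LYP-D3(BJ)/def2-SVP this step's barrier is 17.0 kcal/mol, at ωB97M-V/def2-TZVP 32.8 kcal/mol: a move by +15.8 kcal/mol. Of its class 114 steps are computed alike: for them that move has a median of +12.1 kcal/mol, and eight of ten lie between +7.4 kcal/mol and +13.5 kcal/mol: this step lies over the upper end of that span. Add the class's median to a barrier at B3LYP-D3(BJ)/def2-SVP: in eight of ten or more of these steps the sum lay within 4.7 kcal/mol of the barrier at ωB97M-V/def2-TZVP; on a next step of the class allow for as much. For this step the sum is 29.1 kcal/mol and the barrier at ωB97M-V/def2-TZVP 32.8 kcal/mol: 3.7 kcal/mol apart, within the allowance; the allowance is the longer of the span's two sides, so a step beyond the span's nearer end can still lie within the allowance; without the median added the miss is 15.8 kcal/mol; this step is one of the 114 steps counted.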